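`CC(C)O[c:8]1[n:1][n:9][cH:4][n:10][n:6]1.C[C:2]#[CH:11]>>CC(C)O[C@@:8]12[N:1]=[N:9][C@@H:4]([N:10]=[N:6]1)[C:2](C)=[CH:11]2`

`CC(C)O[c:8]1[n:1][n:9][cH:4][n:10][n:6]1.[CH:11]#[CH:2]>>CC(C)O[C@:8]12[N:1]=[N:9][C@H:4]([N:10]=[N:6]1)[CH:2]=[CH:11]2`

The two reactions shown share their class: either one, taken from left to right as drawn, is a Diels-Alder reaction of an azine with an alkyne.

Notes to self. Same in both reactions: the left-hand side carries a six-membered ring of two carbons and four nitrogens, a tetrazine with an isopropoxy group on one carbon and hydrogen on the other. Around the ring the labels run C8, N1, N9, C4, N10, N6, and the isopropoxy oxygen is on C8. Beside the ring stands an alkyne with C2 and C11 as its triple-bonded carbons: propyne in the methyl member, acetylene in the hydrogen member. The right-hand side of each reaction is one bicyclic molecule. Two bonds form, C8-C11 and C4-C2. C8 and C4 are now the bridgeheads, linked through N1 and N9, through N6 and N10, and through C11 and C2. C8-N1, C8-N6, N9-C4 and N10-C4 each drop to a single bond, and N1-N9 and N6-N10 each rise to a double bond. C11-C2 goes from triple to double. Every atom of the left-hand side stands on the right-hand side. The one group changed is on C2: methyl in the methyl member, hydrogen in the hydrogen member. On the left-hand side it sits on the alkyne carbon C2. On the right-hand side it sits on that same C2, now bonded to C4 and double-bonded to C11. On either side it stands directly on an atom whose bonds change.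

A reaction energy is, for both members, the difference between the separate, relaxed molecules of the two sides, left-hand side subtracted from right-hand side; neither the kind of energy nor the medium changes: each number is an electronic reaction energy in the gas phase; two reaction energies within 1.0 kcal/mol of each other are too close to call; otherwise the more negative one is named as the lower; at neither level is a structure relaxed again: reactants and products stand as optimised at B3LYP-D3(BJ)/def2-SVP.

The methyl member's reaction energy at B3LYP/def2-SVP amounts to -26.8 kcal/mol, the hydrogen member's to -30.6 kcal/mol; the difference comes to 3.8 kcal/mol, and the lower value belongs to the hydrogen member.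

The reaction energies at B3LYP-D3(BJ)/def2-SVP are -34.5 kcal/mol (the methyl member) and -37.1 kcal/mol (the hydrogen member); the two differ by 2.6 kcal/mol, with the hydrogen member the lower.

Subtracting the methyl member's reaction energy from the hydrogen member's gives the energy of a formal exchange: the hydrogen member's reaction forwards, the methyl member's backwards.

The shifts from B3LYP/def2-SVP to B3LYP-D3(BJ)/def2-SVP are -7.7 kcal/mol (the methyl member) and -6.5 kcal/mol (the hydrogen member); the difference was -3.8 kcal/mol and becomes -2.6 kcal/mol: a change of 1.2 kcal/mol.

In this class, where 100 pairs of 84 reactions are counted, a reaction energy shifts by 8.2 kcal/mol in the median, a difference by 0.9 kcal/mol (sizes only); eight in ten differences change by 2.0 kcal/mol at most; a lower member can be named at B3LYP/def2-SVP in 85 pairs: at B3LYP-D3(BJ)/def2-SVP the same member is lower in 81, the other in none, and the call is too close in 4; the pairs counted for the class include this pair.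

In the case of one more pair from this class, take the difference as it stands at B3LYP/def2-SVP and use that value at B3LYP-D3(BJ)/def2-SVP: eight pairs out of ten stay within 2.0 kcal/mol; the lower member stays the lower in 81 of 85 pairs that can be ranked; one reaction energy alone shifts by 8.2 kcal/mol in the median, at least double the 0.9 kcal/mol of a difference; what is measured is the change of level, not the error of either level.

The rule, applied to this pair, misses by 1.2 kcal/mol, within the 2.0 kcal/mol allowed; the hydrogen member stays the lower member, at B3LYP/def2-SVP and at B3LYP-D3(BJ)/def2-SVP.

How often such an estimate holds was counted on some computed cases of the class; for further cases it may hold less often.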